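Groups around the reacting atoms, straight from the drawing: `O(C(Oc1c(O)cc([C@@H]2CCc3c(O)cc(cc3O2)OC(c2cc(O)c(O)c(c2)O)=O)[c:5]c1OC[CH:1]=[CH2:7])=O)c1ccccc1>>c12cc(cc(c1CC[C@@H](c1[c:5]3[C@H:1]([CH2:7])COc3c(OC(=O)Oc3ccccc3)c(O)c1)O2)O)OC(c1cc(O)c(c(c1)O)O)=O`. C5 is an aryl ring carbon with an open valence. One ring neighbour of C5 bears the ether oxygen of the allyl group, and the other bears the bicyclic ether substituent. Further round the same ring sit the phenyl carbonate and a hydroxyl group. From the ether oxygen, the arm runs through a methylene group to C1, which is double-bonded to the terminal C7.

The change drawn is an attack of an aryl radical on an allyl group that makes a five-membered ring.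

C1-C5 forms and C7-C1 falls to a single bond. In the product, C7 is a methylene end with the open valence.

The forecaster reasoned that trading a reactive aryl radical and a pi bond for a strong sigma bond and an alkyl radical would be strongly exothermic. It reasoned that the transition state should be early and the intrinsic barrier small. The main costs should be imperfect orbital approach under the short tether and lost oxygen conjugation as the arm twists. Freezing the rotors of the allyl arm should add a free-energy cost to the electronic barrier. The forecaster expected a long forming C1-C5 bond, slightly compressed by the tether.

Now the geometry. The calculation yields C1-C5 of length 2.32 Å at the transition state and a C7-C1 distance of 1.35 Å at the saddle point. The forecast of 2.30 Å for C1-C5 ended up 0.02 Å too short. For the alkene bond, the two minima show C7-C1 measuring 1.32 Å in the path's first minimum and a C7-C1 distance of 1.48 Å in the path's last minimum.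

Next, the height of the step. Gas-phase free energy (1 atm, 298 K, low modes treated after Grimme) is meant, measured from the path's first minimum. A neural network potential named OrbMol v2 provided geometries and energies. The climb comes out as a barrier of 4.3 kcal/mol. The blind forecast of 6.0 kcal/mol for the barrier lay 1.7 kcal/mol too high. For the energy balance of the step, the numbers give a -30.8 kcal/mol reaction energy between the two end minima. The path was traced from one initial conformer. The potential was built to copy ωB97M-V in def2-TZVPD.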